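In `CO[C:2](=[CH2:3])[CH-:6][N+:1]#[C:7]c1ccccc1>>CO[C:2]1=[CH:6][N:1]=[C:7](c2ccccc2)[CH2:3]1` one bond has to be made, C7-C3, and none is drawn as broken. Other bonds shift within the chain as drawn: C2-C3 drops to a single bond, C6-C2 rises to a double bond, and the triple bond C7-N1 of the reactant is drawn as a double bond in the product. The step drawn here, read from left to right, is a 1,5-electrocyclisation of a C-vinyl nitrile ylide.

Closing C7-C3 joins the two ends of the five-atom chain C3, C2, C6, N1, C7. C3 is a methylene end, joined by its double bond to C2, which carries the methoxy group. C7 carries the phenyl ring and is bonded to N1. The formal charges stand between these ends, negative on C6 and positive on N1. The product `COC1=CN=C(c2ccccc2)C1` holds a five-membered ring and no formal charges.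

How close have the two ends come at the transition state, and how far has the new bond progressed there? Along the optimised path one finds C7-C3 measuring 2.43 Å at the transition state, against C7-C3 measuring 1.52 Å at the product end of the path. The charges are IAO charges and the bond orders are of Wiberg's kind, in the IAO basis, at B3LYP-D3(BJ)/def2-SVP. The calculation shows a C7-C3 bond order of 0.30 at the transition state, and C7-C3 has made 25% of its change in bond order.

What of the bonds that shift within the chain? The same structure has a C6-C2 bond order of 1.25 and a C2-C3 bond order of 1.49. On either side of N1 it has a C7-N1 bond order of 1.85 and a C6-N1 bond order of 1.42. This is an early transition state, and along the path the bonds change in one stage.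

Does charge move at the two atoms that meet? The phenyl-bearing end appears as C7 with a charge of -0.05 e at the reactant end of the path and C7 with a charge of 0.03 e at the transition state. The methylene end appears as C3 with a charge of -0.42 e at the reactant end of the path and C3 with a charge of -0.42 e at the transition state.

How high is the climb to this structure, and where does the step end? The setting, unless another is named: electronic energy, PBE0-D3(BJ)/def2-TZVP//B3LYP-D3(BJ)/def2-SVP, the gas phase, with a barrier measured from the minimum at the reactant end of the path. The climb comes out as an 11.2 kcal/mol barrier at PBE0-D3(BJ)/def2-TZVP//B3LYP-D3(BJ)/def2-SVP in the gas phase, in electronic energy, above the minimum at the reactant end of the path. The step ends with a -44.2 kcal/mol reaction energy at PBE0-D3(BJ)/def2-TZVP//B3LYP-D3(BJ)/def2-SVP in the gas phase, in electronic energy, between the minima at the two ends of the path.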